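`Br[C:1]#[N+:5][O-:3].COC[C:9](C(=O)OC)=[CH2:7]>>COC[C@@:9]1(C(=O)OC)[O:3][N:5]=[C:1](Br)[CH2:7]1`

`[CH:1]#[N+:5][O-:3].COC[C:9](C(=O)OC)=[CH2:7]>>COC[C@@:9]1(C(=O)OC)[O:3][N:5]=[CH:1][CH2:7]1`

The two reactions drawn here belong to one class: read from left to right, each is a 1,3-dipolar cycloaddition of a nitrile oxide to an alkene.

Same alkene in both reactions, same kind of ring at the end. The alkene has a terminal methylene carbon, C7, double-bonded to C9, and C9 carries a methyl ester and a methoxymethyl group. Its partner in each case is a nitrile oxide: C1 triple-bonded to N5, N5 bonded to O3, with a formal plus charge on N5 and a formal minus charge on O3. Two new bonds are made in each reaction, C1-C7 and O3-C9. C7-C9 drops to a single bond, C1-N5 goes from triple to double, and no bond breaks outright. The one thing changed is the group on C1: the bromo member has a bromine atom there, the hydrogen member a hydrogen atom. That group sits directly on a reacting atom, one that gains a bond to C7. Each product is a five-membered isoxazoline ring of O3, N5, C1, C7 and C9, with a double bond between N5 and C1 and a methylene at C7. C9 keeps its ester and its methoxymethyl group, and C1 carries bromine in the bromo member's product and hydrogen in the hydrogen member's.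

Both levels are asked on one set of geometries, optimised at B3LYP-D3(BJ)/def2-SVP; electronic energy and the gas phase hold for every barrier here; both members' barriers are counted from the separated molecules; which barrier is the lower is said only for gaps over 1.0 kcal/mol.

At B3LYP-D3(BJ)/def2-SVP the barrier is 3.4 kcal/mol for the bromo member and 7.3 kcal/mol for the hydrogen member, a gap of 3.9 kcal/mol with the bromo member as the lower.

For the bromo member the barrier at ωB97M-V/def2-TZVP is 8.3 kcal/mol, for the hydrogen member it is 12.1 kcal/mol; between the two lies a gap of 3.8 kcal/mol, the bromo member being the lower.

With the change of level the bromo member's barrier moves by +4.9 kcal/mol and the hydrogen member's by +4.8 kcal/mol; the hydrogen member's barrier less the bromo member's makes a gap of +3.9 kcal/mol before the change and of +3.8 kcal/mol after, a move of 0.1 kcal/mol.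

Taking the counted pairs of the class together, 781 pairs of 884 reactions, the sizes of the moves have these medians: 4.8 kcal/mol for a barrier, 0.3 kcal/mol for a gap; for eight of ten gaps the move is 0.6 kcal/mol or less; the order that is called at B3LYP-D3(BJ)/def2-SVP, in 445 pairs, stands at ωB97M-V/def2-TZVP in 409, is turned round in none and is too close to call in 36; this pair is one of those counted.

If a further pair of this class is in question, the gap at B3LYP-D3(BJ)/def2-SVP stands for the gap at ωB97M-V/def2-TZVP, give or take 0.6 kcal/mol in eight cases of ten; a barrier by itself moves by 4.8 kcal/mol in the median, at least twice as far as a gap (0.3 kcal/mol); what is counted is how the change of level carries through a pair, not the error of either level.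

Here the gap moves by 0.1 kcal/mol and so lies within the 0.6 kcal/mol that eight of ten keep; the pair's order holds: the bromo member has the lower barrier at B3LYP-D3(BJ)/def2-SVP and at ωB97M-V/def2-TZVP.

How often such an estimate holds was counted on some computed cases of the class; for further cases it may hold less often.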